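`C[Si-:8](C)[S@H+:3]CCC(F)F`

What happens to the shift of H3 from S3 to Si8 when the 3,5-difluorophenyl group at the end of the chain is swapped for a difluoromethyl group?

The single change is that end group, so let us begin with the drawings and take them slowly. The difluoromethyl member runs as `C[Si-:8](C)[S@H+:3]CCC(F)F>>C[SiH:8](C)[S:3]CCC(F)F`. Its partner starts from `C[Si-:8](C)[SH+:3]CCc1cc(F)cc(F)c1`, with the ring in the place of the difluoromethyl group and everything else the same. On the left of the arrow, S3 carries H3 and a formal positive charge, while Si8, bonded to S3, carries two methyl groups and a formal negative charge. On the right, both formal charges are gone, and the former H3 sits on Si8. Two bonds are involved: Si8-H3 forms and S3-H3 breaks.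

Now find the varied group. It stands on neither S3, Si8 nor H3, and it is attached to no atom that gains or loses a bond. Two methylene carbons separate it from S3, which places it further off.

That leaves some plain questions. Does a swap at that distance touch the barrier at all, and in which direction? What do the two transition states look like, bond by bond? Where does each member end up?

Start with the energy, and with the convention behind it: energies are given in electronic energy at ωB97M-V/def2-TZVP//B3LYP-D3(BJ)/def2-SVP in the gas phase and a barrier is counted from the reactant at its lowest located minimum, unless something else is named. In the calculation, from the 3,5-difluorophenyl member to the difluoromethyl member the barrier in electronic energy above the reactant at its lowest located minimum at ωB97M-V/def2-TZVP//B3LYP-D3(BJ)/def2-SVP in the gas phase goes down by 1.5 kcal/mol, from 13.6 kcal/mol to 12.1 kcal/mol.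

Next, the transition states. The chain with the varied group is attached to S3. The bond to ask about next is S3-H3, so how long is it at each saddle point? In the optimised structures, S3-H3 at the transition state of the 3,5-difluorophenyl member, 1.66 Å, is longer than that bond at the transition state of the difluoromethyl member, 1.59 Å. Then comes the forming bond on the silicon side, and Si8-H3 at the transition state of the difluoromethyl member, 1.71 Å, is longer than that bond at the transition state of the 3,5-difluorophenyl member, 1.67 Å.

Lengths are one view, and how far each bond has come in its change is another. For that we need a measure: the bond orders are of Wiberg's kind, in the IAO basis, at B3LYP-D3(BJ)/def2-SVP. Taking the breaking bond and then the forming one, the share of its change in bond order that S3-H3 has made at the transition state of the difluoromethyl member, 53%, is smaller than that at the transition state of the 3,5-difluorophenyl member, 60%, and the share of its change in bond order that Si8-H3 has made at the transition state of the difluoromethyl member, 54%, is smaller than that at the transition state of the 3,5-difluorophenyl member, 60%.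

How evenly do the two bonds change inside each member? At the transition state of the difluoromethyl member, Si8-H3 and S3-H3 are about equally far along, and Si8-H3 and S3-H3 are about equally far along at the transition state of the 3,5-difluorophenyl member. As for the place of the saddle point along the path, the transition state is central in both members.

Where does the step end? Computed from the two end structures, the reaction energy in electronic energy between the reactant and the product, each at its lowest located minimum at ωB97M-V/def2-TZVP//B3LYP-D3(BJ)/def2-SVP in the gas phase for the 3,5-difluorophenyl member, -56.2 kcal/mol, and that for the difluoromethyl member, -56.9 kcal/mol, are about the same.

The method that produced the geometries has its own pair of barriers: the barrier in electronic energy above the reactant at its lowest located minimum at B3LYP-D3(BJ)/def2-SVP in the gas phase for the 3,5-difluorophenyl member, 8.4 kcal/mol, is lower than that for the difluoromethyl member, 9.9 kcal/mol.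

And the S3-H3 distance at the transition state: does it go with the barrier in this pair?

In this pair the lower barrier in electronic energy above the reactant at its lowest located minimum at ωB97M-V/def2-TZVP//B3LYP-D3(BJ)/def2-SVP in the gas phase goes with the shorter S3-H3 distance at the transition state.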